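`C[C:4]1=[C:9](c2ccc(C#N)cc2)[CH2:8][C:6](=[O:7])[CH2:2]1>>C[C:4]([C:9](c1ccc(C#N)cc1)=[CH2:8])=[CH2:2].[C-:6]#[O+:7]`

`C[C:4]1=[C:9](c2ncco2)[CH2:8][C:6](=[O:7])[CH2:2]1>>C[C:4]([C:9](c1ncco1)=[CH2:8])=[CH2:2].[C-:6]#[O+:7]`

The two reactions drawn here belong to one class: read from left to right, each is a cheletropic loss of carbon monoxide from a cyclic ketone to a diene.

One group separates the two reactants: C9 carries a benzene ring with a cyano group para to the point of attachment in the 4-cyanophenyl member, and an oxazole ring, joined through the carbon between its oxygen and its nitrogen, in the oxazol-2-yl member. The rest of the drawing is identical. Each reactant is a five-membered cyclic ketone with one double bond in the ring and one methyl group. Going round the ring, the ketone carbon C6, which holds O7, is flanked by two methylene carbons, C8 and C2; C8 is bonded to C9, C2 is bonded to C4, and C4, which carries the methyl group, is joined to C9 by the ring double bond. Two bonds break, C8-C6 and C2-C6, and no new bond forms between atoms that were apart, so C6 leaves the ring with O7. C6-O7 goes from the ketone double bond to the triple bond of carbon monoxide. In the carbon skeleton left behind, C8-C9 and C4-C2 rise to double bonds, and C9-C4 drops to a single bond. The changed group stands on C9, an atom outside both breaking bonds, right next to C8, which loses its bond to C6. The products are carbon monoxide and an open-chain diene, with the methyl group on C4 and the changed group on C9, its two inner carbons, and with C8 and C2 as its methylene ends.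

The barriers are given at B3LYP-D3(BJ)/def2-SVP, in the gas phase, all of them; a gap is called only where it is larger than 1.0 kcal/mol; the two barriers have the same kind of zero: the reactant at its lowest located minimum; no structure is optimised anew for the other kind of energy: geometries and harmonic frequencies are those of B3LYP-D3(BJ)/def2-SVP; to get the zero-point-corrected energy, the harmonic vibrations' zero-point energy is added to the electronic energy.

In electronic energy, the 4-cyanophenyl member has a barrier of 55.8 kcal/mol and the oxazol-2-yl member one of 56.8 kcal/mol; the gap, 1.0 kcal/mol, is too close to call.

In the zero-point-corrected energy one finds a barrier of 53.4 kcal/mol for the 4-cyanophenyl member and of 54.6 kcal/mol for the oxazol-2-yl member; the gap is 1.2 kcal/mol, and the lower barrier is the 4-cyanophenyl member's.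

The change from electronic energy to the zero-point-corrected energy moves the 4-cyanophenyl member's barrier by -2.4 kcal/mol and the oxazol-2-yl member's by -2.2 kcal/mol; with its sign, as the oxazol-2-yl member's barrier less the 4-cyanophenyl member's, the gap reads +1.0 kcal/mol and then +1.2 kcal/mol: a move of 0.2 kcal/mol.

With 320 pairs of 264 reactions of this class counted, 2.6 kcal/mol is the median size of a barrier's move and 0.1 kcal/mol that of a gap's; eight of ten gaps move by 0.2 kcal/mol or less; 131 of the pairs have a gap that is called in electronic energy: in the zero-point-corrected energy the order is kept in 125 of these, turned round in none and too close to call in 6; this pair is one of those counted.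

When a further pair of the class is taken up, the gap in electronic energy stands for the gap in the zero-point-corrected energy, give or take 0.2 kcal/mol in eight cases of ten; a single barrier is another matter: its median move, 2.6 kcal/mol, is at least twice the gap's, 0.1 kcal/mol; these numbers are on the change of the kind of energy alone, not on how true the harmonic treatment is.

This pair's own move of the gap, 0.2 kcal/mol, lies within the 0.2 kcal/mol that covers eight cases of ten; too close to call in electronic energy, the pair's order is called in the zero-point-corrected energy: the 4-cyanophenyl member has the lower barrier.

How often such an estimate holds was counted on some computed cases of the class; for further cases it may hold less often.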